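`Fc1ccccc1[C:9]#[N+:6][S-:7].c1cc([C:5]#[CH:4])co1`

C9-C4 and S7-C5 are the two bonds you have to make in `Fc1ccccc1[C:9]#[N+:6][S-:7].c1cc([C:5]#[CH:4])co1>>Fc1ccccc1-[c:9]1[n:6][s:7][c:5](-c2ccoc2)[cH:4]1`. The step drawn here, read from left to right, is a 1,3-dipolar cycloaddition of a nitrile sulfide to an alkyne. And what has to be broken? As drawn, no bond breaks outright, yet two triple bonds are given up: C9-N6 in one molecule and C4-C5 in the other. Each of these stands in the product as a bond of a new ring.

Take the left-hand molecule, `Fc1ccccc1[C:9]#[N+:6][S-:7]`. What do you see in it? A chain of three atoms, C9, N6 and S7. C9 is triply bonded to N6, and a single bond joins the nitrogen to the sulfur. N6 carries a formal positive charge and S7 a formal negative charge. C9 bears a phenyl ring, and that ring has a fluorine ortho to C9.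

Now the partner, `[CH:4]#[C:5]c1ccoc1`, a terminal alkyne. C4 is the end that carries a hydrogen. C5 carries a furan ring, attached through a ring carbon that has no bond to the ring oxygen.

Which end goes to which? In the reaction as drawn, C9 bonds to C4, the end with the hydrogen, and S7 bonds to C5, the end with the furan.

What is new in the product, `Fc1ccccc1-[c:9]1[cH:4][c:5](-c2ccoc2)[s:7][n:6]1`? It has a five-membered ring of S7, N6, C9, C4 and C5, an isothiazole, and the formal charges are gone. C9 bears the fluorophenyl ring, C4 keeps its hydrogen, and C5 holds the furan ring beside S7.

Geometries from B3LYP-D3(BJ)/def2-SVP; on them electronic energies in the gas phase, barriers from the separated molecules. This step's barrier is 7.7 kcal/mol at B3LYP-D3(BJ)/def2-SVP and 11.8 kcal/mol at ωB97M-V/def2-TZVP: it moves by +4.1 kcal/mol. That move has a median of +3.9 kcal/mol in its class (298 steps computed alike) and runs from +3.2 kcal/mol to +5.3 kcal/mol in eight of ten: this step lies inside that span. The barrier at B3LYP-D3(BJ)/def2-SVP with the class's median added came within 1.4 kcal/mol of the barrier at ωB97M-V/def2-TZVP in eight of ten or more of these steps: allow for as much on a next step of the class. Tried on this step: 11.6 kcal/mol expected, 11.8 kcal/mol found at ωB97M-V/def2-TZVP: off by 0.2 kcal/mol, inside the allowance.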